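`N/[N:6]=[NH+:4]\[CH2-:2].[CH2:7]=[CH2:8]`

What has to be known about this reaction, and what can be read from the drawing alone? Start with the ring in which the bonds change. It has five atoms: C2, N4 and N6 come from `N/[N:6]=[NH+:4]\[CH2-:2]`, and C7 and C8 come from `[CH2:7]=[CH2:8]`. In the three-atom partner, C2 is a methylene end with a formal negative charge, N4 carries a hydrogen and a formal positive charge, and N6 bears an amino group that stays outside the ring. The other partner is a plain two-carbon alkene. The product is `N[N:6]1[CH2:8][CH2:7][CH2:2][NH:4]1`, a saturated five-membered ring.

The drawing fixes the list of changes. C2-C7 forms. C8-N6 forms. C8-C7 drops to a single bond, and N6-N4 drops to a single bond. Nothing is cut, so two molecules become one ring.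

The drawing leaves several things open, and each calls for a number. How long are the two new contacts at the reactant end of the path, and what does the energy stand at there? Where on the path does the transition state lie? How high is the barrier? Do the bonds change in one go or in separate stages?

Two conventions are needed, or the numbers mean nothing. On energies: energies are given in electronic energy at B3LYP-D3(BJ)/def2-SVP in the gas phase, unless something else is named, and a barrier is counted from the complex of the two partners. On bonding: by bond order is meant the Wiberg bond order in the IAO basis.

Now to the reactant end, where the thing to look at is the pair of gaps between the ends of the two partners. The calculation gives this much: 1% into the stretch of the path in which the bonds change, the electronic energy at B3LYP-D3(BJ)/def2-SVP in the gas phase stands at 3.3 kcal/mol above the complex of the two partners; C2-C7 is 2.78 Å long (bond order 0.07), C8-N6 is 2.72 Å long (0.07).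

The next thing to know is the place of the top of the path. According to the calculation, the transition state lies at 43% of the stretch of the path in which the bonds change. A position alone says nothing about the state of the bonds, and for that the calculation has its own verdict: judged by how far the bond changes have come, the transition state is early.

How high is that top? The calculation yields a barrier of 12.3 kcal/mol in electronic energy above the complex of the two partners at B3LYP-D3(BJ)/def2-SVP in the gas phase. A sceptic asks for a second opinion on the same geometry, and that one gives a barrier of 14.6 kcal/mol in electronic energy above the complex of the two partners at ωB97M-V/def2-TZVP//B3LYP-D3(BJ)/def2-SVP in the gas phase.

What of the stages? In the calculation, along the path the bonds change in one stage. For each new bond there is a marker of its own on the path: C2-C7 is half changed at 50% of the stretch of the path in which the bonds change, and C8-N6 is half changed at 55% of that stretch.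

One more look is worth taking, just past the top, again at the two closing gaps and at the energy. There the calculation finds that 49% into the stretch of the path in which the bonds change, the electronic energy at B3LYP-D3(BJ)/def2-SVP in the gas phase stands at 11.7 kcal/mol above the complex of the two partners; C2-C7 is 2.15 Å long (bond order 0.48), C8-N6 is 2.25 Å long (0.42).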